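`CC(C)(C)O/[CH:3]=[CH:9]\[CH2:4][O:8][C:6]#[N:2]>>CC(C)(C)O[C@H:3]([CH:9]=[CH2:4])[N:2]=[C:6]=[O:8]`

`C1CCC(/[CH:3]=[CH:9]\[CH2:4][O:8][C:6]#[N:2])C1>>C1CCC([C@@H:3]([N:2]=[C:6]=[O:8])[CH:9]=[CH2:4])C1`

Read from left to right, both reactions drawn here are of one class: each is a [3,3]-sigmatropic rearrangement of an allylic cyanate or thiocyanate to an isocyanate or isothiocyanate.

The single change between the two structures is the group on C3, an atom that gains a bond in the rearrangement: the tert-butoxy member carries a tert-butoxy group there, bound through its oxygen, and the cyclopentyl member carries a cyclopentyl group, bound through a ring carbon. Each reactant is an allylic cyanate. C3 and C9 are joined by the double bond, C9 is bonded to the methylene carbon C4, and C4 bears O8, which carries the cyano group made up of C6 and N2. In both members N2-C3 forms and O8-C4 breaks. C4-C9 rises to a double bond, C9-C3 drops to a single bond and C6-O8 rises to a double bond, while N2-C6, drawn triple in the reactant, is drawn double in the product. N2, C6, O8, C4, C9 and C3 are the reacting atoms, and at the transition state they form a ring of six atoms. Each product is an allylic isocyanate, in which C3 bears a hydrogen, N2 of the isocyanate group and a vinyl group made up of C9 and C4.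

Each structure is optimised at B3LYP-D3(BJ)/def2-SVP, and the harmonic frequencies are computed on it at the same level; a barrier means, for both members, the height above the reactant at its lowest located minimum; gaps of 1.0 kcal/mol or less are left uncalled; all barriers here come from one level, B3LYP-D3(BJ)/def2-SVP, in the gas phase; for the free energies every molecule counts as an ideal gas at 1 atm and 298.15 K.

The tert-butoxy member's barrier stands at 9.4 kcal/mol and the cyclopentyl member's at 15.0 kcal/mol in electronic energy; the tert-butoxy member's is the lower by 5.6 kcal/mol.

In free energy the calculation gives 9.2 kcal/mol for the tert-butoxy member and 15.3 kcal/mol for the cyclopentyl member; between the two lies a gap of 6.1 kcal/mol, the tert-butoxy member being the lower.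

The barriers move by -0.2 kcal/mol for the tert-butoxy member and by +0.3 kcal/mol for the cyclopentyl member between electronic energy and free energy; the cyclopentyl member's barrier less the tert-butoxy member's makes a gap of +5.6 kcal/mol before the change and of +6.1 kcal/mol after, a move of 0.5 kcal/mol.

For the 209 pairs counted in this class, which 152 reactions make up, barriers move by 0.6 kcal/mol in the median, gaps by 0.4 kcal/mol, each taken without its sign; in eight of ten pairs the gap moves by 1.1 kcal/mol at most; counted over the 143 pairs whose gap is called in electronic energy: the same order in free energy in 127, the other order in none, too close to call in 16; this pair is among those counted.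

With a further pair of the class in view, the gap in electronic energy stands for the gap in free energy, give or take 1.1 kcal/mol in eight cases of ten; a barrier by itself moves by 0.6 kcal/mol in the median, more than a gap (0.4 kcal/mol) but less than twice as far; the 1.1 kcal/mol comes from the spread of the gaps' moves and says nothing of the error of the harmonic treatment.

Worked on this pair: a move of 0.5 kcal/mol, within the allowance of 1.1 kcal/mol; the pair's order holds: the tert-butoxy member has the lower barrier in electronic energy and in free energy.

How often such an estimate holds was counted on some computed cases of the class; for further cases it may hold less often.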